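Bonds to make and bonds to break, by the labels of this reaction: `c1cc([C:6]([CH:9]=[C:7]=[O:1])=[O:4])ccn1.C[C:10]#[C:2]C>>C[c:10]1[o:4][c:6](-c2ccncc2)[cH:9][c:7](=[O:1])[c:2]1C`. The step drawn here, read from left to right, is a [4+2] cycloaddition of an alpha-oxoketene with an alkyne to a 4H-pyran-4-one. Two bonds form, O4-C10 and C7-C2, and none breaks; every other change is a change of bond order between atoms that stay joined.

Partner one, the alpha-oxoketene `c1cc([C:6]([CH:9]=[C:7]=[O:1])=[O:4])ccn1`: O1 is on the ketene carbon C7, and C7 is doubly bonded to C9. C9 bears one hydrogen and is singly bonded to C6. C6 holds the ketone oxygen O4 and a pyridine ring, attached through the ring carbon opposite the ring nitrogen. Partner two, the alkyne `C[C:10]#[C:2]C`, is symmetric as drawn: C10 and C2 are joined by a triple bond, each bears one methyl group, and neither bears a hydrogen.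

The oxoketene chain O4, C6, C9, C7 has O4 and C7 as its ends, so these two atoms take up the alkyne carbons, O4 on C10 and C7 on C2. Along the chain, C9-C7 drops to a single bond, C6-C9 rises to a double bond and O4-C6 drops to a single bond. In the alkyne part, C10-C2 drops to a double bond.

What is new in `C[c:10]1[o:4][c:6](-c2ccncc2)[cH:9][c:7](=[O:1])[c:2]1C` is a six-membered ring through O4, C6, C9, C7, C2 and C10. O4 is now the ring oxygen between C6 and C10, and C7 is the ring's ketone carbon carrying O1. C10 and C2 each still carry their methyl group, C6 the pyridine ring and C9 its hydrogen.

Gas phase, electronic energies, barriers from the separated molecules; the geometries come from B3LYP-D3(BJ)/def2-SVP. The barrier of this step: 21.3 kcal/mol at M06-2X/def2-TZVP; 20.2 kcal/mol at ωB97M-V/def2-TZVP; the move, -1.1 kcal/mol. That move has a median of -0.8 kcal/mol in its class (47 steps computed alike) and runs from -1.6 kcal/mol to -0.2 kcal/mol in eight of ten: this step lies inside that span. What to allow for on a next step of this class computed alike: 0.8 kcal/mol around the barrier at M06-2X/def2-TZVP with the class's median added, as in eight of ten or more of these steps. On this step itself 21.3 kcal/mol with the median added gives 20.5 kcal/mol, 0.3 kcal/mol from the 20.2 kcal/mol at ωB97M-V/def2-TZVP: within that allowance.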